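Notes to self on this step: `C1C[N+:1]([O-:2])=[CH:6]C1.C/[CH:3]=[CH:9]/[N+](=O)[O-]>>C[C@H:3]1[C@H:6]2CCC[N:1]2[O:2][C@@H:9]1[N+](=O)[O-]`. N1 carries O2 and a formal positive charge, O2 carries a formal negative charge, and C6 is double-bonded to N1. N1 and C6 sit in a five-membered ring. On the other molecule, C3 carries a methyl group, C9 carries the nitro group, and a double bond joins C3 to C9.

The step drawn here, read from left to right, is a 1,3-dipolar cycloaddition of a nitrone to an alkene.

Partner A is `[O-:2][N+:1]1=[CH:6]CCC1`, which bears N1, O2 and C6, and partner B is `C/[CH:3]=[CH:9]/[N+](=O)[O-]`, which bears C3 and C9. Two bonds form, C6-C3 and O2-C9. C6-N1 drops to a single bond, and C3-C9 drops to a single bond. The new five-membered ring holds C3, C6, N1, O2 and C9, and it shares C6-N1 with the old ring.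

The forecaster reasoned that the nitro group would lower the alkene's empty orbital and put its largest coefficient on C3. It reasoned, mistakenly, that the filled orbital of partner A would have its largest coefficient on C6; in a nitrone that orbital is largest on the oxygen. On the forecaster's reasoning, C6-C3 should be further along at the transition state than O2-C9. The forecaster guessed a length for each of these two bonds, with O2-C9 the longer one. The forecaster thought that bringing two molecules together would add a free-energy penalty, and that the nitro group and the fixed ring of the nitrone would keep the total in check.

How long are the forming bonds at the saddle point? The optimised structure has lengths of 1.98 Å for C6-C3 and 2.15 Å for O2-C9 at the transition state. The forecast of 2.12 Å for C6-C3 was 0.14 Å too long, which counts as a hit. The forecast of 2.40 Å for O2-C9 was 0.25 Å too long. For comparison, the product has C6-C3 measuring 1.53 Å at the product end of the path and O2-C9 measuring 1.37 Å.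

Next, a convention: by bond order is meant the Wiberg bond order in the IAO basis, by charge the IAO charge, at B3LYP-D3(BJ)/def2-SVP. How far has each forming bond come? C6-C3 stands at 51% of its change in bond order at the transition state, and O2-C9 stands at 29% of its change in bond order. The blind forecast that C6-C3 would be further along than O2-C9 at the transition state holds: at the transition state, C6-C3 is further along than O2-C9. Along the path C6-C3 changes before O2-C9. Turning to bonds drawn in the reactants, the saddle point has C6-N1 with a bond order of 1.24 at the transition state, C3-C9 with a bond order of 1.37 and O2-N1 with a bond order of 1.29.

Where does this point lie on the path? The path has a single stage, and the saddle point is central. The transition state has a single imaginary frequency of 456i cm-1; of the stretching of the two forming bonds in the imaginary mode, C6-C3 makes up 83%.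

Which partner gives electrons? Partner A has given up 0.12 e of charge at the transition state, and partner B has taken up 0.12 e of charge at the transition state.

Only now the energies: here the level is ωB97M-V/def2-TZVP//B3LYP-D3(BJ)/def2-SVP in the gas phase, energies are told in free energy (low modes after Grimme, 1 atm) and a barrier is measured from the separated molecules, save where something else is named. The path computed for this step runs through the exo saddle point, though the endo one is lower in energy. The climb comes out as a barrier of 25.8 kcal/mol above the separated molecules, in free energy (low modes after Grimme, 1 atm) at ωB97M-V/def2-TZVP//B3LYP-D3(BJ)/def2-SVP in the gas phase. On that height, the blind forecast of 19.0 kcal/mol for the barrier in free energy (low modes after Grimme, 1 atm) above the separated molecules at ωB97M-V/def2-TZVP//B3LYP-D3(BJ)/def2-SVP in the gas phase was 6.8 kcal/mol too low.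

What does it cost to bend each partner into shape? The 16.5 kcal/mol of electronic energy to distort partner A, the 14.9 kcal/mol of electronic energy to distort partner B and the electronic interaction energy of -27.1 kcal/mol between them add up to the barrier of 4.3 kcal/mol in electronic energy above the separated molecules at B3LYP-D3(BJ)/def2-SVP in the gas phase. Comparing the two partners, the electronic distortion energy of partner B at B3LYP-D3(BJ)/def2-SVP in the gas phase, 14.9 kcal/mol, is smaller than that of partner A, 16.5 kcal/mol.

Where does the step end in free energy? It closes with a reaction energy that comes to -15.6 kcal/mol between the separate, relaxed molecules of the two sides, in free energy (low modes after Grimme, 1 atm) at ωB97M-V/def2-TZVP//B3LYP-D3(BJ)/def2-SVP in the gas phase.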